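Isobutyl member: `CC(C)C[C:9]([C:8](C)=[O:6])=[C:3]=[O:1].[CH:4]#[CH:7]>>CC(C)C[c:9]1[c:8](C)[o:6][cH:4][cH:7][c:3]1=[O:1]`

Trifluoromethyl member: `C[C:8](=[O:6])[C:9](C(F)(F)F)=[C:3]=[O:1].[CH:4]#[CH:7]>>C[c:8]1[o:6][cH:4][cH:7][c:3](=[O:1])[c:9]1C(F)(F)F`

As drawn, from left to right, either reaction is a [4+2] cycloaddition of an alpha-oxoketene with an alkyne to a 4H-pyran-4-one.

Unchanged in both reactions: the alkyne partner, plain acetylene with C4 and C7 joined by a triple bond, and the reacting skeleton of the other partner. That partner carries an acetyl group, with C8 double-bonded to O6 and bearing a methyl, and a ketene unit, with C9 double-bonded to C3 and C3 double-bonded to O1. C8 and C3 are both attached to C9. Two bonds form, O6-C4 and C3-C7, and no bond breaks as drawn. C8-C9 rises to a double bond, O6-C8 drops to a single bond, C9-C3 drops to a single bond, and the C4-C7 triple bond becomes a double bond. O1 stays on C3 as the ketone oxygen.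

The one changed group sits on C9: an isobutyl group, attached through its methylene carbon, in the isobutyl member, and a trifluoromethyl group, attached through its carbon, in the trifluoromethyl member. C9 is an end of neither new bond. It sits next to C3, an end of C3-C7, and its other neighbour C8 carries O6, an end of O6-C4.

Each product is a pyranone. Its ring has six members, one oxygen and five carbons. The methyl stays on C8 and the changed group on C9, while C4 and C7 each carry one hydrogen.

Each structure is optimised at B3LYP-D3(BJ)/def2-SVP, and the harmonic frequencies are computed on it at the same level; at 1.0 kcal/mol or less a gap counts as too close to call; all barriers here come from one level, B3LYP-D3(BJ)/def2-SVP, in the gas phase; the zero of both barriers is the separated molecules; a free energy here means 298.15 K and an ideal gas at 1 atm for every molecule; the free energy, unlike the electronic energy, counts that two separate molecules give up free motion to reach one saddle point.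

In electronic energy the barrier is 18.2 kcal/mol for the isobutyl member and 15.1 kcal/mol for the trifluoromethyl member, a gap of 3.1 kcal/mol with the trifluoromethyl member as the lower.

For the isobutyl member the barrier in free energy is 30.9 kcal/mol, for the trifluoromethyl member it is 26.5 kcal/mol; the gap is 4.4 kcal/mol, and the lower barrier is the trifluoromethyl member's.

With the change of the kind of energy the isobutyl member's barrier moves by +12.7 kcal/mol and the trifluoromethyl member's by +11.4 kcal/mol; with its sign, as the trifluoromethyl member's barrier less the isobutyl member's, the gap reads -3.1 kcal/mol and then -4.4 kcal/mol: a move of 1.3 kcal/mol.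

With 301 pairs of 218 reactions of this class counted, by size, the median move is 12.7 kcal/mol for a barrier and 0.5 kcal/mol for a gap, and eight gaps of ten move by 0.8 kcal/mol or less; the order that is called in electronic energy, in 196 pairs, stands in free energy in 170, is turned round in none and is too close to call in 26; the count takes in this pair too.

Turning to a further pair of the class, the estimate of the gap in free energy is the gap in electronic energy, to within 0.8 kcal/mol in eight cases of ten; against a gap's 0.5 kcal/mol, a barrier's own median move is 12.7 kcal/mol: twice as much or more; the 0.8 kcal/mol comes from the spread of the gaps' moves and says nothing of the error of the harmonic treatment.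

Here the gap moves by 1.3 kcal/mol, which is beyond the allowance of 0.8 kcal/mol; the order of the two holds, with the trifluoromethyl member the lower in electronic energy as in free energy.

How often such an estimate holds was counted on some computed cases of the class; for further cases it may hold less often.

Outside that comparison, on the same geometries, the more reliable ωB97M-V/def2-TZVP gives electronic barriers of 24.6 kcal/mol for the isobutyl member and 22.4 kcal/mol for the trifluoromethyl member.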